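`CC[C@@:8]1(c2ccccc2OC)[CH2:6][C:7](=O)[O:5]1>>CC[C:8](c1ccccc1OC)=[O:5].O=[C:7]=[CH2:6]` and `CC[C@:8]1(C2CCCC2)[CH2:6][C:7](=O)[O:5]1>>CC[C:8](C1CCCC1)=[O:5].O=[C:7]=[CH2:6]`.

The two reactions drawn here belong to one class: read from left to right, each is a [2+2] cycloreversion of a beta-lactone to a ketene and a carbonyl compound.

Both reactions start from a lactone with an ethyl group on its quaternary ring carbon. Each lactone is a four-membered ring. Going round it, O5 is bonded to the carbonyl carbon C7, C7 to the methylene carbon C6, C6 to C8, and C8 to O5; C7 also bears a carbonyl oxygen outside the ring, and this oxygen stays on C7. In the 2-methoxyphenyl member and in the cyclopentyl member alike, the ring bonds C6-C8 and O5-C7 break, and no new bond forms between atoms that were unbonded. C6-C7 rises to a double bond, and C8-O5 rises to a double bond. The ring therefore comes apart into two molecules: C6 and C7, with their oxygen, make up ketene, and C8 and O5 become the carbonyl group of a ketone, with C8 still bonded to the ethyl group. The one group that is changed stands directly on C8, a ring atom that loses a bond in the reaction. In the 2-methoxyphenyl member it is a benzene ring bonded to C8 through one ring carbon, with a methoxy group on the neighbouring ring carbon. In the cyclopentyl member it is a saturated five-membered carbon ring bonded to C8 through one of its carbons. The ketone is ethyl 2-methoxyphenyl ketone in the one case and ethyl cyclopentyl ketone in the other.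

The barriers are given at B3LYP-D3(BJ)/def2-SVP, in the gas phase, all of them; no structure is optimised anew for the other kind of energy: geometries and harmonic frequencies are those of B3LYP-D3(BJ)/def2-SVP; the zero of both barriers is the reactant at its lowest located minimum; at 1.0 kcal/mol or less a gap counts as too close to call; 298.15 K and 1 atm, ideal gas, are the conditions of the free energies. The barriers in electronic energy are 48.5 kcal/mol for the 2-methoxyphenyl member and 51.3 kcal/mol for the cyclopentyl member; between the two lies a gap of 2.8 kcal/mol, the 2-methoxyphenyl member being the lower. In free energy the calculation gives 46.0 kcal/mol for the 2-methoxyphenyl member and 47.0 kcal/mol for the cyclopentyl member; the gap, 1.0 kcal/mol, is too close to call. Going from electronic energy to free energy, the barrier of the 2-methoxyphenyl member moves by -2.5 kcal/mol, that of the cyclopentyl member by -4.3 kcal/mol; the gap between the two, counted as the cyclopentyl member's barrier less the 2-methoxyphenyl member's, changes from +2.8 kcal/mol to +1.0 kcal/mol, by 1.8 kcal/mol. Over 170 counted pairs, made of 138 reactions of this class, the sizes of the moves have these medians: 3.4 kcal/mol for a barrier, 0.5 kcal/mol for a gap; for eight of ten gaps the move is 0.8 kcal/mol or less; the order that is called in electronic energy, in 129 pairs, stands in free energy in 115, is turned round in none and is too close to call in 14; the count takes in this pair too. Should a further pair of this class come up, what the gap is in electronic energy serves as the estimate in free energy, and eight of ten stay within 0.8 kcal/mol of that; against a gap's 0.5 kcal/mol, a barrier's own median move is 3.4 kcal/mol: twice as much or more; these numbers are on the change of the kind of energy alone, not on how true the harmonic treatment is. This pair's own move of the gap, 1.8 kcal/mol, lies beyond the 0.8 kcal/mol that covers eight cases of ten; the order of the two is called in electronic energy and too close to call in free energy.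

How often such an estimate holds was counted on some computed cases of the class; for further cases it may hold less often.

With the geometries unchanged, a better level, ωB97M-V/def2-TZVP, gives electronic barriers of 56.2 kcal/mol for the 2-methoxyphenyl member and 56.0 kcal/mol for the cyclopentyl member. By those values the two barriers are too close to rank. In free energy, by the same corrections as above, they become 53.7 kcal/mol for the 2-methoxyphenyl member and 51.7 kcal/mol for the cyclopentyl member, so there the cyclopentyl member has the lower barrier.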